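Which bonds have to be made and broken to get from the open chain to the ring in `C/[C:2](C[C:3](=O)[NH2:9])=[N:8]\O>>C[C@@:2]1([NH2:9])C[C:3](=O)[N:8]1O`, and how far can the barrier of such a step be trusted from one level of theory to the next?

Two bonds have to be made, C2-N9 and C3-N8, one has to be broken, C3-N9, and C2-N8 drops to a single bond.

What is called its class here: steps of two public data sets, computed anew, whose bonds form, break and change in order between the same elements and in the same pattern as this one's.

Now take the reactant, `C/[C:2](C[C:3]([NH2:9])=O)=[N:8]\O`, and read along its chain of four carbons. The chain opens with a methyl group, and the methyl carbon is bonded to C2. C2 is an oxime carbon: it bears the methyl group and a methylene group, and a double bond joins it to N8. N8 bears a hydroxy group. The methylene group links C2 to C3. C3 is the carbonyl carbon of a primary amide: it bears the carbonyl oxygen and N9, and N9 carries two hydrogens. The two nitrogens therefore start on different carbons, with the methylene group between those carbons.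

In this single step N9 passes from C3 to C2, and N8, which stays on C2, takes up the place on C3 that N9 leaves. At the saddle point the reacting atoms form a ring of four atoms.

The product, `C[C@@:2]1([NH2:9])C[C:3](=O)[N:8]1O`, holds a new four-membered ring, made up of C2, the methylene carbon, C3 and N8. C2 now bears the methyl group and the amino group of N9 as well as its two ring bonds, and it is drawn as a stereocentre with one defined configuration. C3 is now a ring carbonyl carbon, and N8 is a ring nitrogen bearing the hydroxy group.

Barriers from the minimum at the reactant end of the path, in electronic energy, in the gas phase, on geometries optimised at B3LYP-D3(BJ)/def2-SVP. -1.8 kcal/mol: by so much this step's barrier moves from M06-2X/def2-TZVP, 75.7 kcal/mol, to ωB97M-V/def2-TZVP, 73.9 kcal/mol. For that change the class's median is -0.8 kcal/mol over 101 steps computed alike; eight of ten lie between -1.9 kcal/mol and +0.4 kcal/mol; this step lies inside that span. In eight of ten or more of these steps the class's median, added to the barrier at M06-2X/def2-TZVP, gave the barrier at ωB97M-V/def2-TZVP to within 1.2 kcal/mol: on a next step of the class computed alike allow for that much. For this step the sum is 74.9 kcal/mol and the barrier at ωB97M-V/def2-TZVP 73.9 kcal/mol: 1.0 kcal/mol apart, within the allowance; taken as it is, the barrier at M06-2X/def2-TZVP misses that at ωB97M-V/def2-TZVP by 1.8 kcal/mol; this step is one of the 101 steps counted.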